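Student: For `[H]/N=[C:5](/C/[C:4](O)=[N:9]/C)[O:7]N>>[H]/N=[C:5]1/C[C:4](O)([O:7]N)[N:9]1C`, how far apart do the two barriers of this one saddle point lie, and what margin do I keep on a further step of this kind?

Tutor: Start with the bonds that have to be made and broken: C5-N9 and C4-O7 have to be made, and C5-O7 has to be broken. A class here gathers steps in which the same bonds change; in this step a carbon-nitrogen bond forms, a carbon-oxygen bond forms, a carbon-oxygen bond breaks and a carbon-nitrogen double bond becomes a single bond; its fellow members are steps that start from one molecule, from a public data set, recomputed here. In the steps of one class the same bonds change and the same ones share an atom; the members have at most 9 non-hydrogen atoms. The reactant is a single open chain whose backbone runs from C5 through a methylene group to C4. C5 carries a doubly bonded nitrogen with one hydrogen on it, and it also holds O7, which in turn carries an amino group. C4 carries a hydroxyl group and is doubly bonded to N9, and N9 bears a methyl group. In the reactant, C5 and N9 are joined only through the methylene group and C4, and O7 is joined to C4 only through C5 and that same methylene group. C4-N9 drops to a single bond in the same step. At the saddle point the reacting atoms C4, C5, O7 and N9 form a ring of four atoms. The product holds a new four-membered ring made of C5, the methylene carbon, C4 and N9. In it C5 bears N9 in place of O7, and C4 bears the hydroxyl group and O7 with its amino group.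

In this class one molecule passes through the saddle point; its barriers here are measured from the minimum at the reactant end of the path, at B3LYP-D3(BJ)/def2-SVP, gas phase, on that level's own geometries and harmonic frequencies. Zero-point energy is what a molecule's vibrations keep at absolute zero; a barrier takes in its change from starting point to saddle point. With zero-point energy the barrier of this step reads 70.5 kcal/mol, in electronic energy 72.4 kcal/mol: they differ by the correction, -1.9 kcal/mol. Counted over 64 of the class's steps, the correction has a median of -2.2 kcal/mol; the middle four fifths reach from -3.2 kcal/mol to -1.3 kcal/mol; the step told here lies inside that range. The rule to carry over: electronic barrier less 2.2 kcal/mol gives the barrier with zero-point energy, within 1.0 kcal/mol for at least four in five counted steps. 72.4 kcal/mol less 2.2 kcal/mol leaves 70.2 kcal/mol; computed: 70.5 kcal/mol; the gap, 0.3 kcal/mol, lies inside the margin.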